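Two bonds have to be made in `FC(F)(F)c1ccc([N:8]=[N+:2]=[N-:3])cc1.C=[C:7]=[CH2:6]>>C=[C:7]1[N:8](c2ccc(C(F)(F)F)cc2)[N:2]=[N:3][CH2:6]1`: N8-C7 and N3-C6. No bond is drawn as breaking outright. N8-N2 drops to a single bond, and C7-C6 drops to a single bond.

As drawn, from left to right, this step is a 1,3-dipolar cycloaddition of an azide to an alkene. Partner A is `[N-:3]=[N+:2]=[N:8]c1ccc(C(F)(F)F)cc1`, which bears N2, N3 and N8, and partner B is `C=[C:7]=[CH2:6]`, which bears C6 and C7. The three nitrogens form a chain in partner A, with N8 bearing the aryl ring and N3 at the free end; that ring carries a trifluoromethyl group para to the chain. Partner B is a row of three carbons, where C7 is the central carbon and C6 is a methylene end. The third carbon stays outside the new bonds and remains a methylene group doubly bonded to C7 in the product. N8, N2, N3, C6 and C7 make up a five-membered ring as drawn.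

The open questions concern the saddle point. How long are the two new contacts there, and how far has each come? Which partner gives electrons, and what does it cost to bend each partner into shape?

The optimised saddle point has 2.20 Å for N8-C7 and 2.14 Å for N3-C6 at the transition state. The ring in the product has N8-C7 at 1.41 Å at the product end of the path and N3-C6 at 1.47 Å. For the extent of bonding, charges are IAO charges and bond orders are Wiberg bond orders in the IAO basis, at B3LYP-D3(BJ)/def2-SVP. N8-C7 has made 25% of its change in bond order at the transition state, and N3-C6 has made 36% of its change in bond order. On average the two forming bonds stand at 30% of their change in bond order, and this is an early transition state. Within the partners, the saddle point has an N8-N2 bond order of 1.39 at the transition state, a C7-C6 bond order of 1.59 and an N3-N2 bond order of 2.11. In the calculation, the path runs in one stage.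

How high is this saddle point? Here what follows is electronic energy at ωB97M-V/def2-TZVP on geometries from B3LYP-D3(BJ)/def2-SVP in the gas phase, with each barrier counted from the complex of the two partners, wherever nothing else is named. The climb comes out as a 25.7 kcal/mol barrier at ωB97M-V/def2-TZVP//B3LYP-D3(BJ)/def2-SVP in the gas phase, in electronic energy, above the complex of the two partners.

Now the direction of electron flow. Partner B has given up 0.07 e of charge at the transition state, and partner A has taken up 0.07 e of charge at the transition state. For the frontier orbitals, the gap from the HOMO of partner B to the LUMO of partner A at B3LYP-D3(BJ)/def2-SVP, 5.7 eV, is smaller than the gap from the HOMO of partner A to the LUMO of partner B at B3LYP-D3(BJ)/def2-SVP, 7.1 eV.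

What, then, is the price of bending the two partners? The 20.7 kcal/mol of electronic energy to distort partner A, the 9.2 kcal/mol of electronic energy to distort partner B and the electronic interaction energy of -14.4 kcal/mol between them add up to the barrier of 15.5 kcal/mol in electronic energy above the separated molecules at B3LYP-D3(BJ)/def2-SVP in the gas phase.

Where does the step end? The ring closes with a reaction energy of -39.0 kcal/mol at ωB97M-V/def2-TZVP//B3LYP-D3(BJ)/def2-SVP in the gas phase, in electronic energy, between the minima at the two ends of the path.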